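`c1ccccc1[C@@:7]1(SC[C@@H](CN(C)C)O1)[CH:5]1[CH2:1][CH2:2][CH2:4][CH2:6][CH2:3]1`

The part that moves is the six-membered carbon ring C5-C3-C6-C4-C2-C1. Here it is in the whole molecule: `c1ccccc1[C@@:7]1(SC[C@@H](CN(C)C)O1)[CH:5]1[CH2:1][CH2:2][CH2:4][CH2:6][CH2:3]1`. I walk the ring from C5 to C3, then C6, C4, C2 and C1, and back to C5. Every ring atom except C5 is a methylene group. C5 holds the one branch, a bond to C7. C7 belongs to a five-membered ring with sulfur and oxygen, and it also bears a phenyl group. The dimethylaminomethyl arm hangs on that five-membered ring, away from the moving carbons. No bond forms or breaks: this is a cyclohexane ring leaving its chair. I want numbers for this motion. OrbMol v2 (a neural network potential) produced geometries and energies. C7 on C5 is equatorial in the starting chair. I set down the forecast first, made from the drawing alone.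

The forecaster began with the plain all-carbon ring and took the ordinary torsional cost as the bulk of the barrier, with ring torsions forced through near-eclipsed arrangements on the way out of the chair. It placed the top at a half-chair-like structure and left the twist-boat some torsional strain and flagpole-like contacts. The substituent at C5 had no axial contacts to lose, it reasoned, and leaving the chair relieved no major strain, though the gauche contacts of the groups on C7 with C3 and C1 could loosen a little. In the twist-boat, C5 could take a pseudo-equatorial site, which kept the penalty small. During the flattening, C7 had to rotate to keep the phenyl group off the ring hydrogens, and that was taken to add a little to the barrier. The dimethylaminomethyl arm was judged too remote to matter. It therefore committed to values near those of the parent ring, with the barrier slightly raised and the end point essentially unchanged.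

Now I turn to the calculation. I follow the path from end to end. The ring sets out as a chair and finishes as a twist-boat. Gas-phase electronic energy is meant, measured from the first minimum. I find a saddle point 9.9 kcal/mol above the start. The path started from a single initial conformer. For the barrier the forecast was 10.8 kcal/mol, 0.9 kcal/mol too high. The end lies 5.4 kcal/mol above the start. On end minus start the forecaster said 5.7 kcal/mol, which is 0.3 kcal/mol too high. I also read a return barrier of 4.5 kcal/mol. I check the ring's shape next. The ring's puckering amplitude reads 0.58 Å at the top, against 0.57 Å in the chair and 0.76 Å in the twist-boat. I note where these numbers come from. The potential approximates ωB97M-V/def2-TZVPD. One last boundary remains for me. The opposite chair lies beyond this step and was left out.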